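Question: for the step `C/[C:5](C(=O)O)=[C:2](/[OH:8])[CH:6]=O>>[H]/[O+:8]=[C-:2]\[C:5](C)(C(=O)O)[CH:6]=O`, how high is the barrier, how long are the two changing carbon-carbon bonds at the transition state, and where on the path does that transition state lie?

The forecaster thought at once of a shift of the formyl group from one carbon of the enol double bond to the other. The drawn structures show what has to happen. In `C/[C:5](C(=O)O)=[C:2](/[OH:8])[CH:6]=O` the formyl carbon C6 is bonded to C2, the carbon that bears the hydroxyl oxygen O8. C5 bears the methyl group and the carboxylic acid group. In `[H]/[O+:8]=[C-:2]\[C:5](C)(C(=O)O)[CH:6]=O` the formyl group stands on C5, which now has four carbon neighbours. C2 keeps only C5 and O8 and is drawn with a formal negative charge next to a formally positive O8. The bond C5-C6 forms and the bond C2-C6 breaks.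

The forecaster pictured C6 bridging C2 and C5 in a three-membered arrangement, with both partial bonds expected to be present at once. The forecaster judged the product to be a high-energy species next to the conjugated starting enol. From this it reasoned that the transition state should look like the product. The bond that breaks was expected to be stretched beyond a normal single bond, and the bond that forms was expected to be the shorter of the two. The forecaster thought the carbonyl of the migrating group could take up electron density in the bridged arrangement. It reasoned that the hydroxyl group would help by donating into the developing carbene centre. The forecaster assumed that the methyl group and the acid group on C5 would give no electronic help to the new bond, so that they would not make the barrier smaller. The forecaster argued that a shift of a carbon group across a neutral double bond should be costly in itself, and that the energy of the product would add to this cost.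

Now the calculation, beginning with the geometry. At the saddle point the reacting atoms C2, C5 and C6 form a ring of three atoms. The bond being made comes out with C5-C6 at 1.69 Å at the transition state, on its way to C5-C6 at 1.49 Å at the product end of the path. For this distance, the blind forecast of 1.82 Å for C5-C6 at the transition state is 0.13 Å longer than the calculated value and counts as a hit. The bond being given up starts with C2-C6 at 1.50 Å at the reactant end of the path, and the optimised saddle point has C2-C6 at 1.87 Å at the transition state. The forecast of 1.98 Å for C2-C6 is 0.11 Å longer than the calculated value and counts as a hit.

The next question is how far each bond has come. A note on terms: by bond order is meant the Wiberg bond order in the IAO basis, by charge the IAO charge, at B3LYP-D3(BJ)/def2-SVP. The migrating carbon is tied to its new partner by a bond order of 0.65 for C5-C6 at the transition state and to its old partner by a bond order of 0.45 for C2-C6. Around the carbene carbon the calculation finds a bond order of 1.38 for C2-O8 and a bond order of 1.15 for C2-C5. Counted as progress, on average the two forming and breaking bonds stand at 62% of their change in bond order. On the place of the saddle point along the path, the blind forecast that the transition state would be late holds: this is a late transition state.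

The energy remains. On conventions, what follows is electronic energy at ωB97M-V/def2-TZVP on geometries from B3LYP-D3(BJ)/def2-SVP in the gas phase wherever nothing else is named, with each barrier counted from the minimum at the reactant end of the path. Between its two ends the step has a reaction energy in electronic energy between the minima at the two ends of the path at ωB97M-V/def2-TZVP//B3LYP-D3(BJ)/def2-SVP in the gas phase that comes to 48.2 kcal/mol. The climb to the three-membered saddle point is a barrier in electronic energy above the minimum at the reactant end of the path at ωB97M-V/def2-TZVP//B3LYP-D3(BJ)/def2-SVP in the gas phase that comes to 62.8 kcal/mol. As to the height, the blind forecast of 56.0 kcal/mol for the barrier in electronic energy above the minimum at the reactant end of the path at ωB97M-V/def2-TZVP//B3LYP-D3(BJ)/def2-SVP in the gas phase lies 6.8 kcal/mol under the calculated value.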